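Take the bonds that have to be made and broken, labelled on this drawing: `O=[c:6]1[o:4][n:8][c:3]([CH2:7]c2ccc(Cl)cc2)[o:1]1>>O=[C:6]=[O:4].Clc1ccc([CH2:7][N:8]=[C:3]=[O:1])cc1`. C7-N8 forms; C7-C3, N8-O4 and C6-O1 break. As drawn, from left to right, this step is a loss of carbon dioxide from a dioxazolone to an isocyanate (the Lossen type). What do you have on the left? One molecule, `O=[c:6]1[o:4][n:8][c:3]([CH2:7]c2ccc(Cl)cc2)[o:1]1`, a dioxazolone built on a five-membered ring. Read its ring atoms in turn: C6 is bonded to O4 and O1, O4 to N8, N8 to C3, and C3 to O1. What sits on these atoms? C6 carries a carbonyl oxygen outside the ring, N8 and the two ring oxygens carry nothing further, and C3 bears the methylene carbon C7, which is attached to a para-chlorophenyl ring. And on the right? You have two molecules. The first is carbon dioxide, `O=[C:6]=[O:4]`, made up of C6, O4 and that carbonyl oxygen; O4-C6 rises to a double bond. The second is an isocyanate, `[O:1]=[C:3]=[N:8][CH2:7]c1ccc(Cl)cc1`, in which C3-O1 rises to a double bond. Which atom changes partner? C7 passes from C3 to N8, taking the para-chlorophenyl ring with it.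

Each reaction energy is taken between the separate, relaxed molecules of the two sides; the two levels differ in how the energy is computed, not in the structures: the geometries are those of B3LYP-D3(BJ)/def2-SVP; the comparison is of electronic energies in the gas phase. At B3LYP-D3(BJ)/def2-SVP this step's reaction energy is -38.6 kcal/mol; at ωB97M-V/def2-TZVP it is -35.4 kcal/mol; that is a shift of +3.2 kcal/mol. Over 256 counted steps of this class, the same change of level shifts the reaction energy by +3.1 kcal/mol in the median, by +2.8 kcal/mol to +3.5 kcal/mol in eight of ten; this step is among those counted and lies inside that span. On a further step of the class, the class's rule gives that step's reaction energy at ωB97M-V/def2-TZVP as the one at B3LYP-D3(BJ)/def2-SVP plus 3.1 kcal/mol, usually to within 0.4 kcal/mol, that span's farthest reach from its median; what the margin covers is the shift's spread among the counted steps, not the error of either level. Applied to this step, the rule turns -38.6 kcal/mol into -35.5 kcal/mol (plus 3.1 kcal/mol), against -35.4 kcal/mol at ωB97M-V/def2-TZVP, 0.1 kcal/mol away, inside the margin.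

How often such an estimate holds was counted on some computed cases of the class; for further cases it may hold less often.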